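The bonds to be made and broken in `C/[N:2]=[CH:8]/[C:4](Cl)=[CH:1]\[O:9][SiH:7](C)C>>C[N:2](/[CH:8]=[C:4](/Cl)[CH:1]=[O:9])[SiH:7](C)C` are N2-Si7, which forms, and O9-Si7, which breaks. As drawn, from left to right, this step is a 1,5-shift of a silyl group from oxygen to nitrogen.

What is the reactant? It is an open molecule in which a chain of five atoms runs from N2 through C8, C4 and C1 to O9. N2 carries a methyl group and is double-bonded to C8, which bears one hydrogen. C8 is singly bonded to C4, which bears a chlorine and is double-bonded to C1. C1 bears one hydrogen and is singly bonded to O9.

What sits at the silicon? Si7 carries two methyl groups and one hydrogen.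

Which other bonds of the chain change as drawn? N2-C8 drops to a single bond and C8-C4 rises to a double bond. C4-C1 drops to a single bond and C1-O9 rises to a double bond.

What does the product bear at its two ends? N2 now has three single bonds, to its methyl group, C8 and Si7, and O9 is the carbonyl oxygen of an aldehyde end at C1.

Electronic energies in the gas phase, barriers from the reactant at its lowest located minimum; both levels on geometries from B3LYP-D3(BJ)/def2-SVP. +1.0 kcal/mol: by so much this step's barrier moves from B3LYP-D3(BJ)/def2-SVP, 4.7 kcal/mol, to B3LYP-D3(BJ)/def2-TZVP, 5.7 kcal/mol. In its class the 38 steps computed alike have a median move of +1.2 kcal/mol; eight of ten are found in the span from +0.8 kcal/mol to +2.8 kcal/mol: this step lies inside that span. The median move of the class, +1.2 kcal/mol, falls short of the allowance in size, so the allowance weighs more; the barrier at B3LYP-D3(BJ)/def2-TZVP of a next step computed alike is estimated by its barrier at B3LYP-D3(BJ)/def2-SVP with the class's median added, give or take 1.6 kcal/mol: for eight of ten or more of the counted steps the allowance was enough. Left as they are, this step's two barriers are 1.0 kcal/mol apart; counting the median in, the sum is 5.9 kcal/mol, the distance 0.2 kcal/mol: within the allowance. This step is one of the 38 steps counted.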